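The trifluoromethoxy member: `C/[CH:7]=[N+:1](/C)[O-:5].FC(F)(F)OC[C:3]#[CH:8]>>C[C@H:7]1[N:1](C)[O:5][C:3](COC(F)(F)F)=[CH:8]1`. The ethoxy member: `C/[CH:7]=[N+:1](/C)[O-:5].CCOC[C:3]#[CH:8]>>CCOC[C:3]1=[CH:8][C@@H:7](C)[N:1](C)[O:5]1`. The two reactions drawn here belong to one class: read from left to right, each is a 1,3-dipolar cycloaddition of a nitrone to an alkyne. The single change between the two structures lies in the alkyne: the trifluoromethoxy member carries a trifluoromethoxy group where the ethoxy member carries an ethoxy group. The nitrone is identical in both. Its C7 bears a methyl group and a hydrogen and is double-bonded to N1, which bears a second methyl group and the formal positive charge; O5, bonded to N1, holds the formal negative charge. The alkyne has a terminal C8, bearing hydrogen, triple-bonded to C3, and C3 bears a methylene carbon. The changed group is attached to that methylene carbon through its oxygen atom. It stands on no reacting atom but on a neighbour of one: the methylene carbon lies between it and C3. In both members two bonds form, C7-C8 and O5-C3, and no bond breaks. C7-N1 drops to a single bond, and C8-C3 drops to a double bond. Each product is a neutral five-membered ring of C7, N1, O5, C3 and C8, with methyl groups on C7 and N1. The methylene carbon stays on C3, and with it the trifluoromethoxy group in one product and the ethoxy group in the other. The zero of both barriers is the separated molecules; no structure is optimised anew for either level: the geometries are those of B3LYP-D3(BJ)/def2-SVP; a gap is called only where it is larger than 1.0 kcal/mol; all barriers here are electronic energies in the gas phase. The trifluoromethoxy member's barrier stands at 5.2 kcal/mol and the ethoxy member's at 8.1 kcal/mol at B3LYP-D3(BJ)/def2-SVP, a gap of 2.9 kcal/mol with the trifluoromethoxy member as the lower. For the trifluoromethoxy member the barrier at ωB97M-V/def2-TZVP is 10.5 kcal/mol, for the ethoxy member it is 13.5 kcal/mol; the trifluoromethoxy member's is the lower by 3.0 kcal/mol. The trifluoromethoxy member's barrier moves by +5.3 kcal/mol from B3LYP-D3(BJ)/def2-SVP to ωB97M-V/def2-TZVP, the ethoxy member's by +5.4 kcal/mol; with its sign, as the ethoxy member's barrier less the trifluoromethoxy member's, the gap reads +2.9 kcal/mol and then +3.0 kcal/mol: a move of 0.1 kcal/mol. Taking the counted pairs of the class together, 258 pairs of 264 reactions, barriers move by 4.9 kcal/mol in the median, gaps by 0.5 kcal/mol, each taken without its sign; in eight of ten pairs the gap moves by 1.0 kcal/mol at most; counted over the 180 pairs whose gap is called at B3LYP-D3(BJ)/def2-SVP: the same order at ωB97M-V/def2-TZVP in 148, the other order in 1, too close to call in 31; this pair is among those counted. With a further pair of the class in view, the gap at ωB97M-V/def2-TZVP is estimated as the gap at B3LYP-D3(BJ)/def2-SVP, plus or minus 1.0 kcal/mol in eight cases of ten; a single barrier is another matter: its median move, 4.9 kcal/mol, is at least twice the gap's, 0.5 kcal/mol; how true either level is lies outside these numbers. Here the gap moves by 0.1 kcal/mol and so lies within the 1.0 kcal/mol that eight of ten keep; the order of the two holds, with the trifluoromethoxy member the lower at B3LYP-D3(BJ)/def2-SVP as at ωB97M-V/def2-TZVP.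

How often such an estimate holds was counted on some computed cases of the class; for further cases it may hold less often.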